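Start with the drawing: `O=C([CH:4]N1C(=O)c2c(C1=O)cccc2)N[C@H]1CCC(=O)NC1=O.O(C)C([CH:5]=[CH2:2])=O>>N1C(CC[C@@H](C1=O)NC(=O)[C@@H:4](N1C(c2c(cccc2)C1=O)=O)[CH2:2][CH:5]C(=O)OC)=O`. In the substrate, C4 bears an amide carbonyl, a ring imide nitrogen and one hydrogen. In the methyl acrylate, C5 bears the ester group and C2 is the unsubstituted methylene end. Which bonds must change? C4-C2 forms, and C2-C5 becomes single. The step is an addition of a carbon radical to an alkene with an acceptor group.

What barrier should such a step have? The forecaster reasoned that the unpaired electron on C4 is spread into the amide carbonyl and shared with the nitrogen lone pair. Addition would give up this stabilisation, so the step should be only moderately exothermic. The barrier should therefore exceed that of a simple alkyl radical. The forecaster judged polar assistance weak because both partners carry electron-withdrawing groups. It assumed that free energy corrections would add to the electronic barrier. For the forming bond, the forecaster pictured an early transition state and expected the stabilised radical to shift it slightly later.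

What has to be known next is the geometry. How long is C4-C2 at the saddle point? The saddle point shows C4-C2 of length 2.20 Å in the transition structure, set beside C4-C2 measuring 1.55 Å at the path's product end. The blind forecast of 2.23 Å for C4-C2 at the saddle proved 0.03 Å too long. And what of the alkene bond? For this bond the computation finds C2-C5 at 1.32 Å at the path's start, then C2-C5 at 1.36 Å at the saddle point, then C2-C5 at 1.48 Å at the product end of the path.

Only now can the height be asked about. Values are gas-phase free energy (low modes after Grimme, at 298 K and 1 atm), counted from the partners' complex. Behind both geometries and energies stands OrbMol v2, which is a neural network potential. The calculation puts the step at a barrier of 9.4 kcal/mol. The blind guess of 13.0 kcal/mol for the barrier lay 3.6 kcal/mol too high. And what is the balance of the step? The calculation arrives at a reaction energy of -12.2 kcal/mol, from one end of the path to the other. Just one starting arrangement and conformer of the partners was followed. The potential stands in for ωB97M-V with def2-TZVPD.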